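Take the reaction as drawn: `N#C[C-:4]([N+:7](C1CC1)=[CH2:9])[C:5](C1OCCO1)=[O:2]>>N#C[C:4]1=[C:5](C2OCCO2)[O:2][CH2:9][N:7]1C1CC1`. C4 carries a formal negative charge and the cyano group, and its other two bonds go to N7 and to the carbonyl carbon C5. N7 carries a formal positive charge and the cyclopropyl ring, and it has a double bond to the methylene end C9. C5 holds the carbonyl oxygen O2 and a cyclic acetal group. O2 is bonded to C5 alone, and C9 carries two hydrogens. The reactant therefore has its plus and minus charges on neighbouring atoms, and it is neutral overall. The product shows no formal charges and holds a new five-membered ring with one nitrogen and one oxygen in it.

As drawn, from left to right, this step is a ring closure of an acyl azomethine ylide to a 4-oxazoline.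

C9-O2 forms. C4-C5 rises to a double bond. C5-O2 drops to a single bond, and so does N7-C9.

The drawing tells which bonds change, but it gives no height for the climb. How high is the saddle point? From which starting point is that height counted? How far does the figure move when the level of theory changes, and how far when the surroundings change?

For the figures that come, the level is ωB97M-V/def2-TZVP//B3LYP-D3(BJ)/def2-SVP in the gas phase, the energies are given in electronic energy and a barrier is counted from the reactant at its lowest located minimum, unless something else is named. The ring closure has a 7.5 kcal/mol barrier above the reactant at its lowest located minimum, in electronic energy at ωB97M-V/def2-TZVP//B3LYP-D3(BJ)/def2-SVP in the gas phase.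

The same saddle point can be counted from a second starting point, the minimum that the path itself starts from. Counted from there, the step has a 2.1 kcal/mol barrier above the minimum at the reactant end of the path, in electronic energy at ωB97M-V/def2-TZVP//B3LYP-D3(BJ)/def2-SVP in the gas phase.

Now keep the geometries and change the level. The barrier in electronic energy above the reactant at its lowest located minimum in the gas phase, always with the saddle point and the minima on both sides as optimised at B3LYP-D3(BJ)/def2-SVP, comes to 9.1 kcal/mol at B3LYP-D3(BJ)/def2-SVP, 10.0 kcal/mol at B3LYP/6-31G(d), 9.9 kcal/mol at M06-2X/6-311+G(d,p), 8.2 kcal/mol at ωB97X-D/6-311+G(d,p) and 7.5 kcal/mol at ωB97M-V/def2-TZVP.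

Three of these can be held against the level of the geometry itself. To begin, going from B3LYP-D3(BJ)/def2-SVP to B3LYP/6-31G(d)//B3LYP-D3(BJ)/def2-SVP, in electronic energy in the gas phase, moves the barrier, counted from the reactant at its lowest located minimum, by 0.9 kcal/mol: the two values count as about the same. Likewise, going from B3LYP-D3(BJ)/def2-SVP to M06-2X/6-311+G(d,p)//B3LYP-D3(BJ)/def2-SVP, in electronic energy in the gas phase, moves the barrier, counted from the reactant at its lowest located minimum, by 0.8 kcal/mol: the two values count as about the same. In the same way, going from B3LYP-D3(BJ)/def2-SVP to ωB97X-D/6-311+G(d,p)//B3LYP-D3(BJ)/def2-SVP, in electronic energy in the gas phase, moves the barrier, counted from the reactant at its lowest located minimum, by 0.9 kcal/mol: the two values count as about the same.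

Last come the surroundings of the molecule, taken one at a time. The barrier, counted from the reactant at its lowest located minimum, moves by 0.6 kcal/mol on the way from the gas phase into a conductor-like polarizable continuum model of toluene, at B3LYP-D3(BJ)/def2-SVP, in electronic energy: the two values count as about the same. Next, the barrier, counted from the reactant at its lowest located minimum, moves by 0.9 kcal/mol on the way from the gas phase into the SMD (solvation model based on density) continuum model of toluene, at B3LYP-D3(BJ)/def2-SVP, in electronic energy: the two values count as about the same. Finally, the barrier, counted from the reactant at its lowest located minimum, rises by 1.2 kcal/mol on the way from the gas phase into a conductor-like polarizable continuum model of acetonitrile, at B3LYP-D3(BJ)/def2-SVP, in electronic energy.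

That leaves the question of where the step leads. The ring closure has a reaction energy of -13.8 kcal/mol between the minima at the two ends of the path, in electronic energy at ωB97M-V/def2-TZVP//B3LYP-D3(BJ)/def2-SVP in the gas phase. The step also has a reaction energy of -7.4 kcal/mol between the minima at the two ends of the path, in electronic energy at B3LYP-D3(BJ)/def2-SVP in the gas phase.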